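The question is how the ring in `O=[c:2]1[o:4][c:9](-c2ccc(-c3c(F)c(F)c(F)c(F)c3F)s2)[n:5][s:7]1>>O=[C:2]=[O:4].Fc1c(F)c(F)c(-c2ccc([C:9]#[N+:5][S-:7])s2)c(F)c1F` comes apart: which bonds change, in what sequence, and how high is the barrier?

The reactant holds a five-membered ring. C9 carries a thiophene ring, and that thiophene bears a pentafluorophenyl group. C9 is also bonded to O4 and to N5, and N5 is bonded to S7. C2 carries the carbonyl oxygen and is bonded to O4 and to S7. Two bonds break, C9-O4 and S7-C2. On the drawn product side C9-N5 is a triple bond and C2-O4 is a double bond. As drawn, from left to right, this step is a loss of carbon dioxide from a 1,3,4-oxathiazol-2-one to a nitrile sulfide.

The forecaster judged the two breaking bonds very different in character. It reasoned that C9-O4 would lengthen first because the thienyl group on C9 would stabilize the electronic reorganization at that carbon. Stretching C9-O4 should let C9 and N5 move toward a triple bond, while O4 should gain double-bond character to C2. S7-C2 was thought to be softer and to persist as a weak interaction until the carbon dioxide fragment would be nearly linear. It should break in a second, later phase of the same path. The nitrile sulfide was thought to be a high-energy fragment. The forecaster concluded that the transition state should lie late, with carbon dioxide partly formed and S7-C2 long but still unbroken. The forecaster reasoned that stabilization lost from the heterocycle would add to the barrier.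

For the path itself, the level is B3LYP-D3(BJ)/def2-SVP in the gas phase and the energies are given in electronic energy, unless something else is named; a barrier is counted from the minimum at the reactant end of the path. Bond orders are Wiberg bond orders in the IAO basis. The two bonds to watch are C9-O4 and S7-C2: at 1% of the stretch of the path in which the bonds change the electronic energy at B3LYP-D3(BJ)/def2-SVP in the gas phase is 6.0 kcal/mol above the minimum at the reactant end of the path, with C9-O4 at 1.44 Å (bond order 0.97), S7-C2 at 1.85 Å (0.98).

Where does the transition state lie? The transition state comes at 49% of the stretch of the path in which the bonds change. The blind forecast that the transition state would be late holds: the two breaking bonds have made 62% of their change in bond order at the transition state, on average: by that measure (under 40% early, over 60% late) it is late; where it lies on the way, in per cent of the stretch, is another measure.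

How high is it? The calculation gives a 42.8 kcal/mol barrier in electronic energy above the minimum at the reactant end of the path at ωB97M-V/def2-TZVP//B3LYP-D3(BJ)/def2-SVP in the gas phase. The path itself has a 34.2 kcal/mol barrier in electronic energy above the minimum at the reactant end of the path at B3LYP-D3(BJ)/def2-SVP in the gas phase. The blind forecast of 33.0 kcal/mol for the barrier in electronic energy above the minimum at the reactant end of the path at B3LYP-D3(BJ)/def2-SVP in the gas phase came out 1.2 kcal/mol too low, which counts as a hit.

Which of C9-O4 and S7-C2 moves first? The blind forecast that C9-O4 would change before S7-C2 along the path holds: along the path S7-C2 lags behind C9-O4. C9-O4 is half changed at 34% of the stretch of the path in which the bonds change, and S7-C2 is half changed at 49% of that stretch. C9-O4 is further along than S7-C2 at the transition state.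

And the shape of the path? The blind forecast that the path would run in two stages does not hold: along the path the bonds change in one stage.

Turn again to C9-O4 and S7-C2: at 98% of the stretch of the path in which the bonds change the electronic energy at B3LYP-D3(BJ)/def2-SVP in the gas phase is 19.8 kcal/mol above the minimum at the reactant end of the path, with C9-O4 at 2.45 Å (bond order 0.02), S7-C2 at 2.70 Å (0.10). At 98% of that stretch the path is not yet at its end: the energy there lies 12.1 kcal/mol above the minimum at the product end of the path. The step as a whole carries a 7.7 kcal/mol reaction energy in electronic energy between the minima at the two ends of the path at B3LYP-D3(BJ)/def2-SVP in the gas phase. On the same geometries the more reliable ωB97M-V/def2-TZVP gives this step a reaction energy of +18.0 kcal/mol.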